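`O=[N+]([O-])c1ccc([C:5]2=[CH:9][CH2:10][S:6](=O)(=O)[CH2:1][CH:3]=[CH:2]2)cc1`

Start with C10-S6 and C1-S6: these are the two bonds that have to break in `O=[N+]([O-])c1ccc([C:5]2=[CH:9][CH2:10][S:6](=O)(=O)[CH2:1][CH:3]=[CH:2]2)cc1>>O=[N+]([O-])c1ccc(/[C:5]([CH:9]=[CH2:10])=[CH:2]/[CH:3]=[CH2:1])cc1.O=[S:6]=O`. As drawn, from left to right, this step is a cheletropic loss of sulfur dioxide from a 2,7-dihydrothiepine 1,1-dioxide to a hexa-1,3,5-triene whose middle double bond is cis along the chain. What does the reactant look like? You have a seven-membered ring, and you can walk it from S6 through C10, C9, C5, C2, C3 and C1 and back to S6. S6 carries two oxygens, each drawn with a double bond to sulfur. Where are the double bonds of the ring? They lie between C5 and C9 and between C2 and C3. What sits on the two carbons that are bonded to sulfur? C10 and C1 are methylene groups, each bearing two hydrogens, and they flank S6 on either side. C9, C2 and C3 each carry one hydrogen. The one substituent on the ring stands at C5: a phenyl ring with a nitro group para to the point of attachment. Now let the two carbon-sulfur bonds go. S6 departs with both of its oxygens as sulfur dioxide, the small product. What is new in the large product? C10-C9 rises to a double bond, C3-C1 rises to a double bond and C5-C2 rises to a double bond, while C9-C5 drops to a single bond and C2-C3 drops to a single bond. C10 and C1 are now the two methylene ends of an open chain, and the nitrophenyl group sits on C5, a double-bonded carbon of that chain. Gas phase, electronic energies, barriers from the reactant at its lowest located minimum; the geometries come from B3LYP-D3(BJ)/def2-SVP. 18.6 kcal/mol at B3LYP/def2-SVP, 20.2 kcal/mol at B3LYP-D3(BJ)/def2-SVP: this step's barrier moves by +1.6 kcal/mol between the two. Over 109 steps of the class, computed alike, that change has a median of +1.6 kcal/mol; its middle eight tenths run from +0.8 kcal/mol to +1.8 kcal/mol: this step lies inside that span. For a next step computed alike expect the barrier at B3LYP-D3(BJ)/def2-SVP within 0.8 kcal/mol of its barrier at B3LYP/def2-SVP plus the class's median: the sum lay that near in eight of ten or more of the steps counted. With nothing added this step's barriers at B3LYP/def2-SVP and at B3LYP-D3(BJ)/def2-SVP lie 1.6 kcal/mol apart; once the median is added the distance is 0.0 kcal/mol (the sum: 20.2 kcal/mol): within the allowance. This step is one of the 109 steps counted. B3LYP-D3(BJ)/def2-SVP puts this step's barrier too low: on the same geometries ωB97M-V/def2-TZVP gives 37.3 kcal/mol.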